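The bonds to be made and broken are read from the atom labels in `CC(C)(C)[C:2](=[O:1])[Si:3](C)(C)C>>CC(C)(C)[C:2][O:1][Si:3](C)(C)C`. The step drawn here, read from left to right, is a 1,2-shift of silicon from carbon to oxygen in an acylsilane. In the reactant, the carbonyl carbon C2 has three neighbours: O1, joined to it by a double bond, the silicon atom Si3, and the central carbon of a tert-butyl group. Si3 bears three methyl groups, which makes the group on C2 a trimethylsilyl group. The new bond is Si3-O1, and the bond that breaks is Si3-C2: Si3 passes from C2 to O1, a neighbouring atom of the same carbonyl unit. C2-O1 drops to a single bond. The product is a siloxycarbene, an isomer of the reactant. In it, O1 is a two-connected oxygen between C2 and Si3. C2 has two neighbours, O1 and the tert-butyl carbon, and is drawn as a divalent carbon with no hydrogen and no formal charge. Neither structure contains a ring. Barriers are heights above the reactant at its lowest located minimum; nothing was optimised in a solvent model: the gas-phase geometries are kept, and the energy in such a model is computed on them as they are; the barriers told here are electronic energies, all at B3LYP-D3(BJ)/def2-SVP. This step's barrier is 36.6 kcal/mol in the gas phase and 37.4 kcal/mol in a conductor-like polarizable continuum model of toluene: the change of medium shifts the barrier by +0.8 kcal/mol. With 105 steps of this class counted, a median shift of +0.5 kcal/mol is found, and a span of +0.1 kcal/mol to +0.9 kcal/mol for eight of ten; this step belongs to those counted and lies within that span. Where a further step of this class comes in, to get the barrier in the conductor-like model of toluene, add 0.5 kcal/mol to the one in the gas phase; the margin that goes with the estimate is 0.4 kcal/mol (so far does the span reach from its median); no error of a continuum model is in that margin, only the spread of the shift; with 0.4 kcal/mol of margin on 0.5 kcal/mol, eight cases of ten share the sign of the shift, while its size runs from +0.1 kcal/mol to +0.9 kcal/mol. Taking this step as the case, 36.6 kcal/mol plus 0.5 kcal/mol is 37.1 kcal/mol; the barrier computed in the conductor-like model of toluene is 37.4 kcal/mol, so that 0.3 kcal/mol lies between the two, inside the margin; had nothing been added, 0.8 kcal/mol would lie between the two. With the geometries unchanged, a better level, ωB97M-V/def2-TZVP, gives this step a gas-phase barrier of 29.2 kcal/mol.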